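`C[C:1]#[N+:7][S-:5].COC(=O)[C:8]#[C:3]C(F)(F)F`

A methyl group sits on C1 of `C[C:1]#[N+:7][S-:5]`. C1 is triple-bonded to N7, which carries a formal positive charge, and N7 is bonded in turn to S5, which carries a formal negative charge. The reacting atoms of this molecule thus make a chain of three, C1, N7 and S5, and the methyl group is the one substituent on that chain. S5 stands at the open end of the chain and bears no group. The partner, `COC(=O)[C:8]#[C:3]C(F)(F)F`, is an alkyne in which each triple-bonded carbon bears one group: C8 carries a methyl ester, attached through its carbonyl carbon, and C3 carries a trifluoromethyl group. Neither alkyne carbon bears a hydrogen. The whole change is `C[C:1]#[N+:7][S-:5].COC(=O)[C:8]#[C:3]C(F)(F)F>>COC(=O)[c:8]1[c:1](C)[n:7][s:5][c:3]1C(F)(F)F`. Two new bonds join the molecules: C1-C8 forms between the methyl-bearing carbon and the ester-bearing carbon, and S5-C3 forms between the sulfur and the carbon with the trifluoromethyl group. In the same step C1-N7 and C8-C3, each a triple bond as drawn in its reactant, stop being triple bonds and become bonds of a ring. The product, `COC(=O)[c:8]1[c:1](C)[n:7][s:5][c:3]1C(F)(F)F`, is an isothiazole: a five-membered ring of three carbons, one nitrogen and one sulfur, with the nitrogen and the sulfur adjacent. Every atom of both reactants reappears in this product. N7 and S5 stay bonded to each other, and neither bears a substituent or a formal charge as drawn. Each group stays on the atom that bore it, and the three groups occupy the three ring carbons in a row. The methyl group is on C1, next to N7. The ester is on C8, between C1 and C3. The trifluoromethyl group is on C3, next to S5. This reaction's class has a card, which rests on 39 reactions of our own computing; each is, as drawn, a 1,3-dipolar cycloaddition of a nitrile sulfide to an alkyne, and has a path that joins its two ends; all of them pair a nitrile sulfide with an internal alkyne, and vary in the group on the nitrile sulfide's carbon and in the group on the beta carbon of the alkynoate. The level is ωB97M-V/def2-TZVP//B3LYP-D3(BJ)/def2-SVP in the gas phase, the energies are electronic, and a barrier counts from the separated molecules. The card's median barrier is 5.6 kcal/mol, and eight of ten of its barriers lie between 2.6 kcal/mol and 9.3 kcal/mol. The card's test on itself: each member is left out in turn and given the median of the others; the mean absolute error is 2.5 kcal/mol, and 44% of the estimates lie within two kcal/mol. Left out in its turn, this reaction is given 5.9 kcal/mol. Computed for this reaction itself, the barrier is 1.8 kcal/mol. Against the card's middle eight tenths this barrier lies under the span's lower end. The estimate is 4.1 kcal/mol too high; this miss is larger than the card's mean error, 2.5 kcal/mol. At the saddle point, C1-C8: between 2.30 Å and 2.51 Å in eight of ten of the card's reactions, 2.41 Å by the card's estimate, 2.50 Å in the calculation; S5-C3: between 2.61 Å and 2.88 Å in eight of ten of the card's reactions, 2.71 Å by the card's estimate, 2.52 Å in the calculation. The saddle point is early, judged by how far the bond changes have come.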